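Let us put on the board what the forecaster could see, and what not. It had the two reactants, `C[C:1](O)=[O:5]` and `N[CH:6](O)O`, the product `C[C:1](O)([OH:5])[C:6](N)(O)O`, and the list of bonds that change. It had no number from any calculation.

We read the drawing ourselves. C6-C1 forms, H6-O5 forms, C6-H6 breaks. C1 is double-bonded to O5 in the reactant; in the product O5 bears the former H6 and is singly bonded to C1. The four reacting atoms C1, O5, H6 and C6 make a four-membered ring at the saddle point. C6 bears an amino group and two hydroxyl groups, and C1 bears a methyl group and a hydroxyl group.

Now the forecast. The forecaster reasoned that a four-membered ring should make the hydrogen transfer expensive, since the hydrogen would want a nearly linear arrangement that such a ring could not offer. It reasoned that the bond from carbon to hydrogen should be strong and would get no help from a neighbouring pi system. The forecaster thought that the lone pairs on the heteroatoms at C6 could support positive character there, and that this would ease a hydride-like departure of H6. The forecaster argued that the hydroxyl group on C1 would donate into the carbonyl group, so that C1 should be a weaker electrophile than an aldehyde carbon. The forecaster concluded that the barrier would be high. On geometry, it expected the hydrogen to lie roughly between C6 and O5, with the new bond to oxygen stretched. The forecaster pictured a carbon-carbon contact that would be engaged but long. The forecaster judged that the transition state should be central.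

Then the calculation, geometry before energy. At the saddle point we find C6-C1 at 2.31 Å and H6-O5 at 1.17 Å and C6-H6 at 1.54 Å at the transition state. A word on terms: by bond order is meant the Wiberg bond order in the IAO basis, by charge the IAO charge, at B3LYP-D3(BJ)/def2-SVP on the data set's geometries. The calculation gives C6-C1 with a bond order of 0.23 at the transition state, H6-O5 with a bond order of 0.42 and C6-H6 with a bond order of 0.27. The carbonyl bond comes out as C1-O5 with a bond order of 1.14. On how far each bond has come: C6-C1 has made 27% of its change in bond order, H6-O5 has made 49% of its change in bond order, and C6-H6 has made 71% of its change in bond order. Across the set, the three forming and breaking bonds have made 49% of their change in bond order on average. On the carbon-carbon bond and the two bonds to hydrogen in the ring: at the transition state, H6-O5 is further along than C6-C1, and at the transition state, C6-H6 is further along than C6-C1. The calculation also gives a synchronicity of 0.77 at the transition state. For the charges around the ring it gives 0.21 e on C6 at the transition state, 0.33 e on H6 and -0.59 e on O5. The carbonyl carbon carries 0.55 e on C1. With H6 positively charged, the forecaster's guess of a hydride-like departure does not hold.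

How high does this ring stand? For the energies we need a convention: barriers are counted from the separate reactants, each as the data set optimised it on its own; unless something else is named they are given in electronic energy, in the gas phase, at B3LYP-D3/TZVP. The RGD1 data set gives the energies, at B3LYP-D3/TZVP; ours, on the set's geometries, are the bond orders and charges, at B3LYP-D3(BJ)/def2-SVP; the set assigned the saddle point to this reaction with a trained classifier, and it reports no path followed from it at a DFT level. The calculation gives a barrier in electronic energy at B3LYP-D3/TZVP in the gas phase (above the separate reactants, each as the data set optimised it on its own) that comes to 72.9 kcal/mol. For the balance of the two sides it gives a reaction energy in electronic energy at B3LYP-D3/TZVP in the gas phase (between the molecules of the two sides, each as the data set optimised it on its own) that comes to -5.2 kcal/mol. For the way back it gives a 78.2 kcal/mol reverse barrier in electronic energy at B3LYP-D3/TZVP in the gas phase (above the product as the data set optimised it on its own).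

Now we go down the board item by item. On the barrier: the blind forecast of 55.0 kcal/mol for the barrier in electronic energy at B3LYP-D3/TZVP in the gas phase (above the separate reactants, each as the data set optimised it on its own) came out 17.9 kcal/mol too low. On the carbon-carbon distance: the blind forecast of 2.15 Å for C6-C1 at the transition state came out 0.16 Å too short. On the distance from hydrogen to oxygen: the forecast of 1.30 Å for H6-O5 came out 0.13 Å too long, which counts as a hit. On the position of the saddle point: the blind forecast that the transition state would be central holds: this is a central transition state. A second calculation, at the more reliable ωB97M-V/def2-TZVP//B3LYP-D3(BJ)/def2-SVP and with each molecule at its lowest located minimum, gives this step a forward barrier of 80.8 kcal/mol.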